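Which groups sit on or next to the reacting atoms in `CCC(=O)C[CH2:1][N+:6]#[C-:9]>>CCC(=O)C[CH2:1][C:9]#[N:6]`? C1 is a methylene carbon with two hydrogens. It bears N6 on one side and a second methylene on the other, and that second methylene is joined to the carbonyl carbon of a ketone. The other side of the ketone carries an ethyl group. Neither molecule holds a ring. As drawn, from left to right, this step is a rearrangement of an isocyanide to a nitrile.

What does the reacting end of the reactant look like? N6 is joined to C1 and, by a triple bond, to C9. N6 bears a formal positive charge and C9 a formal negative charge. C9 is the terminal atom of the chain, and N6 is its one neighbour. The isocyanide group is therefore attached to the chain through nitrogen.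

Which bonds change between these atoms? Two bonds change: C1-N6 breaks and C1-C9 forms. The triple bond between the nitrogen and the terminal carbon is drawn on both sides of the reaction, and the two atoms stay joined. The group thus changes the atom by which it is attached to C1.

Which parts of the chain lie outside the change? The ethyl group, the carbonyl group and the second methylene are drawn alike on both sides. C1 keeps its two hydrogens.

What is new in the product, `CCC(=O)C[CH2:1][C:9]#[N:6]`? The new bond is C1-C9, so C1 now bears carbon where it bore nitrogen. C9 carries C1 and N6, N6 is now the terminal atom, and both formal charges are gone.

On geometries from B3LYP-D3(BJ)/def2-SVP throughout: electronic energies in the gas phase, with barriers from the reactant at its lowest located minimum. This step's barrier reads 43.7 kcal/mol at B3LYP-D3(BJ)/def2-SVP and 40.3 kcal/mol at B3LYP-D3(BJ)/def2-TZVP, a move by -3.4 kcal/mol. The 192 steps of its class computed alike show -2.8 kcal/mol in the median for that change, eight of ten between -3.4 kcal/mol and -2.5 kcal/mol: this step lies at the lower edge of that span. A next step of this class computed alike: its barrier at B3LYP-D3(BJ)/def2-SVP plus the class's median, give or take 0.6 kcal/mol, is what to expect at B3LYP-D3(BJ)/def2-TZVP: it held in eight of ten or more of these steps. On this step itself 43.7 kcal/mol with the median added gives 40.9 kcal/mol, 0.6 kcal/mol from the 40.3 kcal/mol at B3LYP-D3(BJ)/def2-TZVP: within that allowance.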